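`COC(OC)[C:6]1=[CH:8][CH:7]=[CH:2][C@@H:1]1[B:4](C)C`

A: B4-C2 is the bond to make and B4-C1 is the bond to break in `COC(OC)[C:6]1=[CH:8][CH:7]=[CH:2][C@@H:1]1[B:4](C)C>>COC(OC)[C:6]1=[CH:1][C@@H:2]([B:4](C)C)[CH:7]=[CH:8]1`.

B: Where do those two carbons stand in the ring?

A: The ring is five-membered and runs C1, C2, C7, C8, C6, then closes from C6 back to C1. C1 and C2 are directly bonded neighbours. In the reactant, C1 is the one ring carbon with four single bonds: it carries a hydrogen, the dimethylboryl group, C2 and C6.

B: And the other ring carbons?

A: C6 carries the dimethoxymethyl group and is double-bonded to C8. C7 is double-bonded to C2. Each of C2, C7 and C8 carries one hydrogen.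

B: So the boryl group passes one position round the ring, from C1 to C2. What happens to the double bonds?

A: In the product C2 has four single bonds, to hydrogen, B4, C1 and C7, so C2-C7 drops to a single bond. C1-C6 rises to a double bond. C8-C6 drops to a single bond, and C7-C8 rises to a double bond.

B: Then one bond forms, one breaks, and the other four keep their atoms and change order. Do the substituents stay put?

A: Yes. The two methyl groups stay on B4, the dimethoxymethyl group stays on C6, and every ring hydrogen stays on its carbon. Reactant and product are isomers. In the reactant B4 stands on a ring carbon next to C6, and in the product C1 stands between C6 and the boron-bearing carbon.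

B: How high is the barrier for this passage of B4 from C1 to C2?

A: No structure was relaxed in a solvent: each number there rests on single points at the gas-phase geometries and is set against the gas phase; energies are electronic, at B3LYP-D3(BJ)/def2-SVP, the barrier counted from the minimum at the reactant end of the path; 0.5 kcal/mol or less counts as about the same. The calculation gives a barrier of 4.5 kcal/mol in the gas phase.

B: The conductor-like model raises the barrier by 0.3 kcal/mol in acetonitrile and raises it by 0.1 kcal/mol in toluene: both count as about the same as in the gas phase.

A: SMD raises the barrier by 0.2 kcal/mol in acetonitrile and lowers it by 0.1 kcal/mol in toluene: both count as about the same as in the gas phase.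

B: Which of the two continuum models is used, the conductor-like one or SMD, moves the barrier by no more than 0.5 kcal/mol for either solvent.

A: Charges are IAO charges.

B: The labelled atoms are the boron B4 and the ring carbons C1, C2, C6, C7 and C8 as drawn: B4-C2 forms, B4-C1 breaks, C1-C6 and C7-C8 rise to double bonds, and C2-C7 and C8-C6 drop to single bonds.

A: At the transition state the labelled atoms bear about as much charge, signs aside, as at the reactant end of the path. Take 100 steps computed alike whose labelled atoms bear about as much charge, signs aside, at the transition state: acetonitrile in the conductor-like model lowers the barrier in 46 of them, leaves it about the same in 36 and raises it in 18; this step is among the 36 with about the same barrier; in SMD acetonitrile leaves this step's barrier about the same.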